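`C[C:5]#[N+:2][N-:4][C:6](C1OCCO1)=[O:3]`

The one new bond to make is C5-O3, in `C[C:5]#[N+:2][N-:4][C:6](C1OCCO1)=[O:3]>>C[c:5]1[n:2][n:4][c:6](C2OCCO2)[o:3]1`. O3 is the carbonyl oxygen on C6, and C5 is the carbon that carries the methyl group. C5-O3 forms, C5-N2 drops from a triple to a double bond, C6-O3 drops to a single bond and N4-C6 rises to a double bond. The formal charges drawn on N2 and N4 are gone in the product. Reactant and product hold the same atoms, and nothing leaves the molecule. The product carries a new five-membered ring made of two carbons, two nitrogens and one oxygen. As drawn, from left to right, this step is a ring closure of an N-acyl nitrile imine to a 1,3,4-oxadiazole.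

For anyone planning to make this ring, the open questions are plain. How high is the saddle point between these two structures? And how much does that figure change with the kind of energy one chooses to quote?

To keep the accounts straight, energies are given in electronic energy at ωB97M-V/def2-TZVP//B3LYP-D3(BJ)/def2-SVP in the gas phase, unless something else is named, and a barrier is counted from the reactant at its lowest located minimum. Starting from the bare electronic energy, the calculation finds a 5.5 kcal/mol barrier in electronic energy above the reactant at its lowest located minimum at ωB97M-V/def2-TZVP//B3LYP-D3(BJ)/def2-SVP in the gas phase.

Zero-point energy is the first correction to ask about. Putting it in, the step has a 5.0 kcal/mol barrier in electronic energy with zero-point energy above the reactant at its lowest located minimum at ωB97M-V/def2-TZVP//B3LYP-D3(BJ)/def2-SVP in the gas phase. Going from electronic energy to electronic energy with zero-point energy at B3LYP-D3(BJ)/def2-SVP in the gas phase moves the barrier, counted from the reactant at its lowest located minimum, by 0.5 kcal/mol, which counts as about the same.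

Enthalpy is the next kind to look at, and there the step shows a 4.5 kcal/mol barrier in enthalpy above the reactant at its lowest located minimum at ωB97M-V/def2-TZVP//B3LYP-D3(BJ)/def2-SVP in the gas phase.

Free energy comes next, and the harmonic treatment of every vibration gives a 5.8 kcal/mol barrier in free energy (harmonic, 1 atm) above the reactant at its lowest located minimum at ωB97M-V/def2-TZVP//B3LYP-D3(BJ)/def2-SVP in the gas phase. Going from electronic energy to free energy (harmonic, 1 atm) at B3LYP-D3(BJ)/def2-SVP in the gas phase moves the barrier, counted from the reactant at its lowest located minimum, by 0.3 kcal/mol, which counts as about the same.

The soft, low vibrations can be handled another way, and with that treatment the step shows a 5.5 kcal/mol barrier in free energy (low modes after Grimme, 1 atm) above the reactant at its lowest located minimum at ωB97M-V/def2-TZVP//B3LYP-D3(BJ)/def2-SVP in the gas phase. Going from electronic energy to free energy (low modes after Grimme, 1 atm) at B3LYP-D3(BJ)/def2-SVP in the gas phase moves the barrier, counted from the reactant at its lowest located minimum, by 0.0 kcal/mol, which counts as about the same.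

The standard state is the agreed concentration of each dissolved species to which a free energy refers. With the harmonic treatment at that concentration, the step shows a 5.8 kcal/mol barrier in free energy (harmonic, 1 M) above the reactant at its lowest located minimum at ωB97M-V/def2-TZVP//B3LYP-D3(BJ)/def2-SVP in the gas phase. The low-mode treatment at that concentration leaves the step with a 5.5 kcal/mol barrier in free energy (low modes after Grimme, 1 M) above the reactant at its lowest located minimum at ωB97M-V/def2-TZVP//B3LYP-D3(BJ)/def2-SVP in the gas phase.

Where does the path lead? The closed ring stands at its end. The step has a reaction energy of -31.4 kcal/mol in electronic energy between the minima at the two ends of the path at B3LYP-D3(BJ)/def2-SVP in the gas phase. The step has a reaction energy of -39.9 kcal/mol in electronic energy between the minima at the two ends of the path at ωB97M-V/def2-TZVP//B3LYP-D3(BJ)/def2-SVP in the gas phase.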